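Look at what sits on the reacting atoms in this reaction: `C[N+:2]([B-:8](Cl)(Cl)[CH2:3][CH:5]=[CH2:1])=[CH2:9]>>C[N:2]([B:8](Cl)Cl)[CH2:9][CH2:1][CH:5]=[CH2:3]`. As drawn, from left to right, this step is a transfer of the allyl group from boron to the imine carbon within the adduct of an allylborane with an imine, over a ring of six, giving an aminoborane. What do you see on the left? B8 carries two chlorines and, through C3, an allyl group; it is bonded to N2, which carries a methyl group and a double bond to the methylene carbon C9. Where are the formal charges? You find plus on N2 and minus on B8. Which bonds change? C1-C9 forms at the methylene end of the allyl group, and C3-B8 breaks. C1-C5 drops to a single bond, C5-C3 rises to a double bond, and N2-C9 drops to a single bond. On the right you find no formal charge, and the allyl group is bonded to C9 through C1, with C3 as its free methylene end. At the saddle point, C1, C5, C3, B8, N2 and C9 form a chair. The structures are the gas-phase ones throughout, and a solvent model is laid on them in single-point calculations; as its zero a barrier has the reactant at its lowest located minimum; one level serves throughout, B3LYP-D3(BJ)/def2-SVP, and the energies are electronic. This step's barrier is 6.4 kcal/mol in the gas phase and 7.4 kcal/mol in a conductor-like polarizable continuum model of toluene: a change of +1.0 kcal/mol. Across the 81 steps counted in this class, this change of medium moves the barrier by +1.2 kcal/mol in the median; +0.5 kcal/mol to +1.8 kcal/mol covers eight of ten steps; this step belongs to those counted and lies within that span. With a further step of the class in view, to get the barrier in the conductor-like model of toluene, add 1.2 kcal/mol to the one in the gas phase; the margin on that is 0.7 kcal/mol, the span's greatest distance from the median; no error of a continuum model is in that margin, only the spread of the shift; with 0.7 kcal/mol of margin on 1.2 kcal/mol, eight cases of ten share the sign of the shift, while its size runs from +0.5 kcal/mol to +1.8 kcal/mol. This step's barrier by the rule is 6.4 kcal/mol plus 1.2 kcal/mol, which is 7.6 kcal/mol, while the conductor-like model of toluene gives 7.4 kcal/mol, a distance of 0.2 kcal/mol, inside the margin; without the 1.2 kcal/mol of the rule the gap is 1.0 kcal/mol.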